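Take stock of what sits on and next to the reacting atoms in the structures: `C[c:5]1[n:6][n:3](-c2cccc(-c3ncco3)c2)[c:9](=O)[o:8]1>>C[C:5]#[N+:6][N-:3]c1cccc(-c2ncco2)c1.O=[C:9]=[O:8]`. The step drawn here, read from left to right, is a loss of carbon dioxide from a 1,3,4-oxadiazol-2(3H)-one to a nitrile imine.

What do you see on the ring of the reactant? Five atoms make up that ring: C5, N6, N3, C9 and O8. C5 carries a methyl group and is joined to O8 and, by a double bond as drawn, to N6. N3, the neighbour of N6, carries the aryl group. Read that group with care: it is a phenyl ring whose meta position holds an oxazole ring, attached through the carbon between the oxazole nitrogen and oxygen. C9 stands between N3 and O8 and carries the carbonyl oxygen, which lies outside the ring.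

Does the oxazole ring take part? Its atoms carry no labels, and it stands as drawn on both sides of the arrow, as do the phenyl ring and the methyl group.

Which bonds change, then? Two bonds break: C5-O8 and N3-C9. Those two breaks divide the ring into two fragments, one holding C5, N6 and N3, the other C9 and O8. In the smaller fragment, C9-O8 rises to a double bond, and C9 now bears two double bonds to oxygen: this is the carbon dioxide. And the other fragment? It is an open chain in which C5-N6 rises to a triple bond, N6 carries a formal positive charge, and N3 carries a formal negative charge.

Counted from the reactant at its lowest located minimum: electronic energies, gas phase, geometries from B3LYP-D3(BJ)/def2-SVP throughout. The barrier of this step: 58.4 kcal/mol at M06-2X/def2-TZVP; 59.0 kcal/mol at ωB97M-V/def2-TZVP; the move, +0.6 kcal/mol. Over 54 steps of the class, computed alike, that change has a median of +0.7 kcal/mol; its middle eight tenths run from +0.5 kcal/mol to +1.4 kcal/mol: this step lies inside that span. A next step of this class computed alike: its barrier at M06-2X/def2-TZVP plus the class's median, give or take 0.7 kcal/mol, is what to expect at ωB97M-V/def2-TZVP: it held in eight of ten or more of these steps. For this step too the sum came within the allowance: 59.1 kcal/mol, 0.1 kcal/mol from its barrier at ωB97M-V/def2-TZVP; without the median added the miss is 0.6 kcal/mol; this step is itself among the 54 steps counted.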